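Notes to self on `C/[CH:7]=[C:4](/C)N[C:9](O)=[O:3]>>C[CH:7]1[O:3][C:9]2(O)N[C:4]21C`. The forecaster thought at once of a four-centre addition of one double bond across another. Reading off the drawing of `C/[CH:7]=[C:4](/C)N[C:9](=[O:3])O`: the alkene is C4-C7, the carbonyl is C9-O3, and C4 and C9 both hang on the same nitrogen. In the product `C[CH:7]1[O:3][C:9]2(O)N[C:4]12C` two new bonds are there. C9-C4 forms and closes a three-membered ring with the nitrogen. C7-O3 forms and closes a four-membered ring made of C7, O3, C9 and C4. The alkene C4-C7 drops to a single bond, and the carbonyl C9-O3 drops to a single bond as well. The reacting atoms make a ring of four atoms at the saddle point.

The forecaster reasoned that a thermal face-to-face union of two double bonds would have no allowed route through a single saddle point. It reasoned further that the polarity should be mismatched, since the alkene carbon farther from the nitrogen would be pushed onto oxygen and not onto the carbonyl carbon. In the forecaster's view neither a charge-separated nor a radical-pair description would help. The forecaster concluded that the barrier should be very high. The forecaster assumed that building two small fused rings would cost energy, so that the transition state should look like the product and should be late. The forecaster pictured both new bonds as already fairly short there. It thought that the carbon-oxygen contact would be the more advanced one, since oxygen was thought to be the smaller atom and the carbonyl the more polarized partner.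

Now the calculation. For the geometry of the saddle point it gives 1.64 Å for C9-C4 and 2.03 Å for C7-O3 at the transition state. For reference, the finished bonds come out as C9-C4 at 1.47 Å at the product end of the path and C7-O3 at 1.47 Å. The saddle point has a single imaginary frequency of 924i cm-1, and the path has a single stage.

A convention for what comes next: bond orders are Wiberg bond orders in the IAO basis and charges are IAO charges, at B3LYP-D3(BJ)/def2-SVP. On the forming bonds, the bond order of C7-O3 at the transition state, 0.37, is smaller than that of C9-C4, 0.57. The guess that the carbon-oxygen contact would be the more advanced one does not hold. The two old double bonds appear as C4-C7 with a bond order of 1.18 at the transition state and C9-O3 with a bond order of 1.21. As a measure of progress, the two forming bonds have made 52% of their change in bond order on average.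

Energies need their convention too: barriers are counted from the minimum at the reactant end of the path; unless something else is named they are given in electronic energy, in the gas phase, at ωB97M-V/def2-TZVP//B3LYP-D3(BJ)/def2-SVP. The calculation gives a 90.9 kcal/mol barrier in electronic energy above the minimum at the reactant end of the path at ωB97M-V/def2-TZVP//B3LYP-D3(BJ)/def2-SVP in the gas phase. Checking across functionals, the same saddle point gives a barrier in electronic energy above the minimum at the reactant end of the path in the gas phase of 93.6 kcal/mol at B3LYP-D3(BJ)/def2-SVP, 93.1 kcal/mol at M06-2X/def2-TZVP and 90.9 kcal/mol at ωB97M-V/def2-TZVP. The product side comes with a reaction energy of 58.4 kcal/mol in electronic energy between the minima at the two ends of the path at ωB97M-V/def2-TZVP//B3LYP-D3(BJ)/def2-SVP in the gas phase.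

The verdicts, item by item. On the height of the barrier: the blind forecast of 62.0 kcal/mol for the barrier in electronic energy above the minimum at the reactant end of the path at ωB97M-V/def2-TZVP//B3LYP-D3(BJ)/def2-SVP in the gas phase came out 28.9 kcal/mol too low. On the carbon-carbon distance: the blind forecast of 2.05 Å for C9-C4 at the transition state came out 0.41 Å too long. On the carbon-oxygen distance: the forecast of 1.90 Å for C7-O3 came out 0.13 Å too short, which counts as a hit. On the position of the saddle point along the path: the blind forecast that the transition state would be late does not hold: this is a central transition state.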